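How high is the barrier to this motion? An answer begins with the drawing.

`COC(=O)/C=C/c1cc[cH:1][c:3]([N:2]([CH2:4]c2ccc(-c3ccc(C)cc3)cc2)[C:8]([CH:5](C)[CH3:6])=[O:7])c1`

The molecule is a tertiary anilide. A benzene ring carries the nitrogen N2 at C3, and further round it carries a chain in which an alkene links the ring to a methyl ester. N2 bears the methylene C4, which leads to a biphenyl unit capped by a methyl group on its far ring. N2 also bears the carbonyl carbon C8, and C8 holds O7 and C5, the central carbon of an isopropyl group that ends in C6 and another methyl.

The structures and energies were produced by a neural network potential, OrbMol v2. The bond C8-N2 joins the carbonyl to the nitrogen, with O7 and C5 on its carbon end and C3 and C4 on its nitrogen end. What happens here is a turn about the bond from carbon to nitrogen of an N-aryl amide.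

The drawing leaves several questions open. Which group lies beside O7 at each end of the motion? How do the torsions run? What becomes of C8-N2 and C8-O7 at the top of the barrier? Does N2 keep its shape? Does the aryl ring hold its angle? Does the isopropyl group stay put? And what does the passage cost?

Take the ends first. The side of O7 is held by C4 in the starting form and by C3 in the final form. The torsion O7-C8-N2-C4 moves from about -5° through 73° at the top of the barrier to about -175°. The torsion angle O7-C8-N2-C3 reads -60° at the top of the barrier, against about -165° in the starting form and about -5° in the final form. At the top of the barrier both groups on N2 lean toward O7, one on each face of the carbonyl plane.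

Now the bonds. At the top of the barrier C8-N2 stands at 1.45 Å; it is 1.38 Å in the starting form and 1.37 Å in the final form. C8-O7 passes from 1.22 Å through 1.20 Å at the top of the barrier to 1.22 Å.

Then the nitrogen and its neighbours. The sum of the three bond angles at N2 reads about 340° at the top of the barrier, against 357° in the starting form and 360° in the final form. The twist about C3-N2 (zero when flat) goes from about 90° in the starting form to about 85° at the top of the barrier and to about 90° in the final form. The group joined through C8-C5 turns as well. The torsion angle N2-C8-C5-C6 passes from about 130° in the starting form to 59° at the top of the barrier and to about -65° in the final form.

The zero is the starting form, in gas-phase electronic energy. The path crosses a saddle point 17.9 kcal/mol above the start. A single starting conformer lies behind the barrier. The end lies 8.0 kcal/mol above the start. OrbMol v2 approximates ωB97M-V in def2-TZVPD. The final form then faces 9.9 kcal/mol for the reverse step. Only one of the two ways over the top was calculated.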